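Let us write the step on the board: `O1C(c2c(cccc2)N=C1[C:9]#[CH:5])(C)C.[N:8](Cc1ccc(F)cc1)=[N+:2]=[N-:7]>>N1c2c(cccc2)C(OC=1[c:9]1[n:8]([n:2][n:7][cH:5]1)Cc1ccc(F)cc1)(C)C`. C5-N7 has to form, and C9-N8 has to form as well. In the substrate C5 and C9 share a triple bond, and in the fluorobenzyl azide N2 and N7 share a double bond; in the product all of these atoms are ring atoms of the triazole. No atom leaves either partner.

Now we look at what sits on the reacting atoms. C5 carries only its hydrogen. C9 carries a ring carbon. That ring carbon bears an oxygen and a doubly bonded nitrogen, and it belongs to a six-membered ring fused to a benzene ring, with two methyl groups on the carbon next to the oxygen. On the azide side, N8 carries the methylene of the fluorobenzyl group, while N7 is the terminal nitrogen. In kind, the step is a cycloaddition of an azide to a terminal alkyne that gives the 1,5-triazole.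

This drawing leaves us with open questions. At the saddle point, which of the new bonds is the shorter? How much bond order do the new contacts carry there, and how much do C5-C9 and N2-N7 keep? And how high is the step? The origin of the coordinates and energies is a neural network potential, OrbMol v2. The potential was fitted to ωB97M-V with def2-TZVPD. A small network trained on related steps at the potential's target DFT level corrected both geometries and energies.

We take the lengths to begin with. C5-N7 at the transition state, 2.10 Å, is shorter than C9-N8, 2.17 Å. For comparison, the product has a C5-N7 distance of 1.35 Å at the product end and C9-N8 at 1.35 Å at the product end.

Next we turn to the bond orders, and here GFN2-xTB yielded both the charges and the Wiberg bond orders. For the new contacts, the transition state shows a C5-N7 bond order of 0.30 at the transition state and a C9-N8 bond order of 0.23. The same structure has a C5-C9 bond order of 2.55 and an N2-N7 bond order of 2.06.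

That leaves the energies, the height of the step and where it comes out. For all that we quote now, barriers count from the complex of the two partners, in gas-phase electronic energy. The calculation shows a barrier that comes to 21.7 kcal/mol. For the step as a whole, it finds an energy of reaction of -72.9 kcal/mol, from start to end of the path. The start is one located arrangement of the partners, in one conformer, which need not be the lowest.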